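Two bonds have to break in `N#C[C:4]1=[C:7](C#N)[C@@:11]2(c3ncco3)[CH:10]=[CH:2][C@@H:9]1[CH2:1][CH2:8]2>>N#C[c:4]1[c:7](C#N)[c:11](-c2ncco2)[cH:10][cH:2][cH:9]1.[CH2:1]=[CH2:8]`: C11-C8 and C9-C1. The step drawn here, read from left to right, is a retro-Diels-Alder loss of an alkene from a bicyclooctadiene to an arene.

What is the starting molecule? It is a bicyclic carbon frame, `N#C[C:4]1=[C:7](C#N)[C@@:11]2(c3ncco3)[CH:10]=[CH:2][C@@H:9]1[CH2:1][CH2:8]2`, with two bridgeheads, C11 and C9. Three bridges of two carbons each join them. One bridge is C7 and C4, doubly bonded to each other. A second is C10 and C2, also doubly bonded. The third is C8 and C1, two methylene carbons joined by a single bond. Three six-membered rings can be traced through this frame.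

What sits at each of these atoms? C11 carries an oxazole ring, attached through the ring carbon that stands between its oxygen and its nitrogen. C9 carries a hydrogen. C7 and C4 each carry a cyano group, C7 being bound to C11 and C4 to C9. C10 and C2 each carry a hydrogen, C10 being bound to C11 and C2 to C9. On the saturated bridge, C8 is bound to C11 and C1 to C9.

Which connections are new? None: no two atoms that are apart in the reactant become bonded. The change lies in the order of bonds that already exist.

What leaves, and what stays? The saturated bridge leaves as ethene, `[CH2:1]=[CH2:8]`, and C1-C8 rises to a double bond. The other six frame carbons stay as the new arene ring of `N#C[c:4]1[cH:9][cH:2][cH:10][c:11](-c2ncco2)[c:7]1C#N`, where C11-C7, C11-C10, C4-C9 and C9-C2 gain double-bond character. C7-C4 and C2-C10, double in the reactant, become ring bonds of that arene. C11 now bears the oxazole ring directly on the arene, beside the two neighbouring cyano groups.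

Both barriers are electronic energies in the gas phase, counted from the reactant at its lowest located minimum, on geometries from B3LYP-D3(BJ)/def2-SVP. +3.6 kcal/mol: by so much this step's barrier moves from M06-2X/def2-TZVP, 31.5 kcal/mol, to ωB97M-V/def2-TZVP, 35.1 kcal/mol. Over 112 steps of the class, computed alike, that change has a median of +3.2 kcal/mol; its middle eight tenths run from +2.9 kcal/mol to +3.5 kcal/mol: this step lies over the upper end of that span. What to allow for on a next step of this class computed alike: 0.3 kcal/mol around the barrier at M06-2X/def2-TZVP with the class's median added, as in eight of ten or more of these steps. On this step itself 31.5 kcal/mol with the median added gives 34.7 kcal/mol, 0.4 kcal/mol from the 35.1 kcal/mol at ωB97M-V/def2-TZVP: outside that allowance; taken as it is, the barrier at M06-2X/def2-TZVP misses that at ωB97M-V/def2-TZVP by 3.6 kcal/mol; this step is one of the 112 steps counted.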